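Five atoms make the ring in which the bonds change: three nitrogens and two carbons. The three nitrogens come from `CS(=O)(=O)[N:1]=[N+:9]=[N-:4]`, where N1 carries the methanesulfonyl group, N9 stands in the middle and N4 is the terminal nitrogen. The two carbons come from `O=[N+]([O-])[CH:6]=[CH2:7]`, where C6 carries the nitro group and C7 is the methylene end. Looking at these two molecules, N1 and N4 are the ends of the nitrogen chain, C6 and C7 are the ends of the alkene, and each nitrogen end has to find a carbon end. That can happen in two ways, and each way gives a five-membered ring with the nitro group in a different place.

One way is the substituted carbon at terminal nitrogen path, drawn as `CS(=O)(=O)[N:1]=[N+:9]=[N-:4].O=[N+]([O-])[CH:6]=[CH2:7]>>CS(=O)(=O)[N:1]1[N:9]=[N:4][C@H:6]([N+](=O)[O-])[CH2:7]1`. N1-C7 forms and N4-C6 forms, and the product is `CS(=O)(=O)[N:1]1[CH2:7][C@@H:6]([N+](=O)[O-])[N:4]=[N:9]1`, with C6 bonded to the terminal N4. The other way is the substituted carbon at substituted nitrogen path, drawn as `CS(=O)(=O)[N:1]=[N+:9]=[N-:4].O=[N+]([O-])[CH:6]=[CH2:7]>>CS(=O)(=O)[N:1]1[N:9]=[N:4][CH2:7][C@H:6]1[N+](=O)[O-]`. Here N1-C6 forms and N4-C7 forms, and the product is `CS(=O)(=O)[N:1]1[N:9]=[N:4][CH2:7][C@H:6]1[N+](=O)[O-]`, with C6 bonded to N1, the nitrogen that carries the sulfonyl group. To follow the bonds I use bond orders, and the bond orders are of Wiberg's kind, in the IAO basis, at B3LYP-D3(BJ)/def2-SVP. On each path N1-N9 drops to a single bond, and the carbon-carbon double bond drops to a single bond as well.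

Three things are open for anyone who wants one of these rings. How far have the new bonds come at each transition state? How high is the barrier on each path, counted from the same pair of starting molecules? What is the reaction energy on each path?

Take the substituted carbon at terminal nitrogen path. Its optimised saddle point has N1-C7 at 2.01 Å and N4-C6 at 2.24 Å at the transition state of the substituted carbon at terminal nitrogen path. N1-C7 has covered 43% of the way to its product bond order, and N4-C6 has covered 32% of the way to its product bond order.

Now the substituted carbon at substituted nitrogen path, with the new bonds going to the opposite carbons. Its saddle point has N1-C6 at 2.10 Å and N4-C7 at 2.03 Å at the transition state of the substituted carbon at substituted nitrogen path. N1-C6 has covered 34% of the way to its product bond order, and N4-C7 has covered 44% of the way to its product bond order.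

Next comes the height of each saddle point, the number I look at when two products can arise from one pair of starting materials. Here the level is ωB97M-V/def2-TZVP//B3LYP-D3(BJ)/def2-SVP in the gas phase, energies are told in electronic energy and a barrier is measured from the separated molecules, save where something else is named. Set side by side, going from the substituted carbon at substituted nitrogen path to the substituted carbon at terminal nitrogen path lowers the barrier in electronic energy above the separated molecules at ωB97M-V/def2-TZVP//B3LYP-D3(BJ)/def2-SVP in the gas phase by 2.7 kcal/mol, from 19.5 kcal/mol to 16.8 kcal/mol. The substituted carbon at terminal nitrogen path is favoured over the substituted carbon at substituted nitrogen path, of the paths computed.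

What sets the two saddle points apart? Begin with the new bonds, one path at a time. N4-C6 at the transition state of the substituted carbon at terminal nitrogen path, 2.24 Å, is longer than N1-C7, 2.01 Å. On the other path, N1-C6 at the transition state of the substituted carbon at substituted nitrogen path, 2.10 Å, is longer than N4-C7, 2.03 Å.

Where do these structures stand on the way from the starting molecules to the rings? The transition state is early in both paths.

What about the two ring products? The reaction energy in electronic energy between the separate, relaxed molecules of the two sides at ωB97M-V/def2-TZVP//B3LYP-D3(BJ)/def2-SVP in the gas phase on the substituted carbon at substituted nitrogen path, -30.9 kcal/mol, is lower than that on the substituted carbon at terminal nitrogen path, -26.5 kcal/mol.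

A second look at the same two barriers comes from the level used for the geometries: the barrier in electronic energy above the separated molecules at B3LYP-D3(BJ)/def2-SVP in the gas phase on the substituted carbon at substituted nitrogen path, 11.1 kcal/mol, is higher than that on the substituted carbon at terminal nitrogen path, 9.6 kcal/mol.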